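The forecaster thought of the charges at once on seeing these structures. Here they are on the board: `CC(O[C@:6]([NH2+:11][C@H]([C@H]1COC(c2ccccc2)(c2ccccc2)O1)C)(Oc1ccccc1)[O-:4])(C)C.c1ccc[c:8]([nH:5]1)=[O:1]>>C1[C@H]([C@@H]([NH:11][C@:6]([OH:4])(Oc2ccccc2)OC(C)(C)C)C)OC(c2ccccc2)(c2ccccc2)O1.c1cc[c:8]([n:5]c1)[OH:1]`. Let us read the drawing together before we say anything else. On the left the substrate carries a positive charge on N11 and a negative charge on O4, and C6 bears N11, O4, a phenoxy group and a tert-butoxy group. The pyridone has H5 on its ring nitrogen N5 and O1 on C8. On the right both charges are gone. O4-H5 and H11-O1 form, while N11-H11 and N5-H5 break, so we have two bonds forming and two breaking. What happens here is a proton relay by way of 2-pyridone that turns a zwitterionic tetrahedral adduct into the neutral one.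

We take up the forecaster's reasoning here. The forecaster argued that separated charges should be very poorly supported in the gas phase. It reasoned that the alkoxide should be strongly basic. It reasoned that the ammonium should be unusually acidic because its carbon carries three electronegative oxygens. The forecaster concluded that neutralising both charges should be strongly downhill. It judged the cost of turning the pyridone into its hydroxy tautomer to be modest. The forecaster assumed that both weak contacts between the partners should be present in the reactant, so the cyclic array would need little reorganisation. The forecaster concluded that the barrier should be small.

And the lengths at the saddle point? The forecaster reasoned that so exothermic a step should have a fairly early transition state for H11. It expected H11 to stand closer to N11 than to O1. The N11-H11 bond should be stretched moderately beyond its normal length. The forming H11-O1 bond should be much shorter than an ordinary weak contact of that kind.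

Let us turn to the calculation. The source of both energies and geometries is a neural network potential named OrbMol v2. The zero is the path's first minimum, in gas-phase free energy (low modes treated after Grimme, 298 K, 1 atm); at the reactant end the molecules form a single complex. How high is the climb here? The calculation shows a 1.0 kcal/mol barrier, and the blind guess of 3.0 kcal/mol for the barrier ended up 2.0 kcal/mol too high. For the overall balance of the step we have a -2.9 kcal/mol reaction energy between the two end minima, with the products still together as one complex. The start is one located arrangement of the partners, in one conformer, which need not be the lowest.

We take H5 now, the proton that the pyridone carries in the reactant. In the reactant we read N5-H5 at 1.04 Å at the reactant end of the path. The saddle point shows N5-H5 measuring 1.13 Å at the saddle point and O4-H5 at 1.39 Å at the saddle point. The product has O4-H5 of length 1.00 Å at the product end.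

The bond orders are Wiberg values, computed with GFN2-xTB. For the two bonds to H5 the transition state has a bond order of 0.63 for N5-H5 in the transition structure and a bond order of 0.25 for O4-H5. The two carbon-oxygen bonds beside the moving protons come in with a bond order of 1.18 for C6-O4 and a bond order of 1.31 for O1-C8. For H11 the same measure gives a bond order of 0.38 for N11-H11 and a bond order of 0.49 for H11-O1.

Now the lengths around H11, on the oxygen side. The saddle point has an H11-O1 distance of 1.17 Å at the saddle. The guess of 1.32 Å for H11-O1 proved 0.15 Å too long. In the product we find an H11-O1 separation of 0.99 Å at the path's product end. On the nitrogen side, the reactant has an N11-H11 separation of 1.06 Å at the reactant end of the path. At the transition state we read N11-H11 at 1.34 Å at the saddle point. The forecast of 1.20 Å for N11-H11 lay 0.14 Å too short. The potential mimics ωB97M-V with def2-TZVPD. To agree with DFT on like steps, the energy of the saddle point was lowered by three tenths of a kcal/mol.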